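The bonds that have to change can be read from the drawing, `C[C@H:3]1[CH:7]=[C:6](C2CC2)[CH2:4][C:8]1=[O:2]>>C/[CH:3]=[CH:7]/[C:6](C1CC1)=[CH2:4].[C-:8]#[O+:2]`: C3-C8 and C4-C8 break, and no new bond forms between separate atoms. C3-C7 rises to a double bond, C6-C4 rises to a double bond and C7-C6 drops to a single bond. C8-O2 is drawn as a double bond in the ketone and as a triple bond in carbon monoxide. C3 keeps its methyl group and C6 its cyclopropyl ring, and both groups stay on the diene `C=C(/C=C/C)C1CC1`.

The step drawn here, read from left to right, is a cheletropic loss of carbon monoxide from a cyclic ketone to a diene.

A sceptic wants to know where the structures come from before accepting any energy. The saddle point and the minima on both sides were optimised at B3LYP-D3(BJ)/def2-SVP, and every other level here is a single point on those geometries. Three things are still open. How high is the saddle point? What does the whole step cost? How far does each number depend on the level?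

One convention has to stand before any energy: barriers are counted from the reactant at its lowest located minimum; unless something else is named they are given in electronic energy, in the gas phase, at B3LYP-D3(BJ)/def2-SVP. For the height of the saddle point, the calculation finds a 52.8 kcal/mol barrier in electronic energy above the reactant at its lowest located minimum at B3LYP-D3(BJ)/def2-SVP in the gas phase. And the cost of the whole step, from the ketone to the two products? Here the calculation has a reaction energy of 29.1 kcal/mol in electronic energy between the separate, relaxed molecules of the two sides at B3LYP-D3(BJ)/def2-SVP in the gas phase.

Now the functional can be changed while the basis set stays the same. What has to be known there is the same pair of numbers. The saddle point now comes out with a 61.3 kcal/mol barrier in electronic energy above the reactant at its lowest located minimum at ωB97X-D/def2-SVP//B3LYP-D3(BJ)/def2-SVP in the gas phase. The two sides are separated by a reaction energy of 33.4 kcal/mol in electronic energy between the separate, relaxed molecules of the two sides at ωB97X-D/def2-SVP//B3LYP-D3(BJ)/def2-SVP in the gas phase. What is the shift against the level of the geometry? In electronic energy in the gas phase, the change from B3LYP-D3(BJ)/def2-SVP to ωB97X-D/def2-SVP//B3LYP-D3(BJ)/def2-SVP raises the barrier, counted from the reactant at its lowest located minimum, by 8.5 kcal/mol.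

One more change remains: the same functional with another basis set. Again the saddle point comes before the products, and the calculation gives a 57.9 kcal/mol barrier in electronic energy above the reactant at its lowest located minimum at ωB97X-D/6-311+G(d,p)//B3LYP-D3(BJ)/def2-SVP in the gas phase. For the two sides it gives a reaction energy of 28.1 kcal/mol in electronic energy between the separate, relaxed molecules of the two sides at ωB97X-D/6-311+G(d,p)//B3LYP-D3(BJ)/def2-SVP in the gas phase. The last question is the shift for this pair of levels: in electronic energy in the gas phase, the change from B3LYP-D3(BJ)/def2-SVP to ωB97X-D/6-311+G(d,p)//B3LYP-D3(BJ)/def2-SVP raises the barrier, counted from the reactant at its lowest located minimum, by 5.1 kcal/mol.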